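The question: how high is the barrier of `CC(=O)/[CH:9]=[CH:1]/[CH:7]=[CH2:5].C/[N:8]=[CH:4]/c1ccoc1>>CC(=O)[C@H:9]1[CH:1]=[CH:7][CH2:5][C@H:4](c2ccoc2)[N:8]1C`, and what does each quoted number stand for?

The acetyl group sits on C9, at one end of the chain C9, C1, C7, C5, and C5 at the other end is a bare methylene end. In the second molecule the furyl group sits on C4 and a methyl group on N8. C5-C4 forms and C9-N8 forms. C4-N8 drops to a single bond, C7-C1 rises to a double bond, and C5-C7 and C1-C9 each drop to a single bond. The product is a six-membered ring holding N8, with the acetyl group on C9 and the furyl group on C4. The transition state is exo, with the acetyl carbonyl group s-cis to the C1-C9 double bond, and its reacting atoms form a ring of six atoms.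

The step drawn here, read from left to right, is a hetero-Diels-Alder reaction of a diene with a heterodienophile.

From the structures one would expect a poor electronic match. The forecaster judged neither partner strongly activated. The acetyl group on C9 should pull electron density out of the diene, and the imine nitrogen should be only a modest acceptor. The furyl group on C4 should give the imine some donor character, which should help a little. The lone pair on N8 should repel the approaching diene terminus. The forecaster reasoned that trading two pi bonds for two sigma bonds should be strongly downhill. The weaker carbon-nitrogen sigma bond should temper that gain, as should the lost conjugation of the imine with the furan ring and of the enone on the diene side.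

For the numbers, unless the sentence names something else, read every energy as electronic energy at ωB97M-V/def2-TZVP on geometries from B3LYP-D3(BJ)/def2-SVP in the gas phase and every barrier as measured from the separated molecules. The calculation gives a barrier of 22.9 kcal/mol in electronic energy above the separated molecules at ωB97M-V/def2-TZVP//B3LYP-D3(BJ)/def2-SVP in the gas phase. On the height of the climb, the blind forecast of 29.0 kcal/mol for the barrier in electronic energy above the separated molecules at ωB97M-V/def2-TZVP//B3LYP-D3(BJ)/def2-SVP in the gas phase turned out 6.1 kcal/mol too high.

Zero-point energy is the next kind to consider, and here the step has a barrier of 24.8 kcal/mol in electronic energy with zero-point energy above the separated molecules at ωB97M-V/def2-TZVP//B3LYP-D3(BJ)/def2-SVP in the gas phase. Enthalpy then yields a barrier of 23.9 kcal/mol in enthalpy above the separated molecules at ωB97M-V/def2-TZVP//B3LYP-D3(BJ)/def2-SVP in the gas phase. The free energy of activation is the difference in Gibbs free energy between the saddle point and the separated molecules in their standard state, the quantity that enters a rate constant. The computed value stands at a barrier of 38.9 kcal/mol in free energy (harmonic, 1 atm) above the separated molecules at ωB97M-V/def2-TZVP//B3LYP-D3(BJ)/def2-SVP in the gas phase. A new treatment of the low modes leads to a barrier of 39.6 kcal/mol in free energy (low modes after Grimme, 1 atm) above the separated molecules at ωB97M-V/def2-TZVP//B3LYP-D3(BJ)/def2-SVP in the gas phase. The standard state comes last, with a barrier of 37.0 kcal/mol in free energy (harmonic, 1 M) above the separated molecules at ωB97M-V/def2-TZVP//B3LYP-D3(BJ)/def2-SVP in the gas phase and a barrier of 37.7 kcal/mol in free energy (low modes after Grimme, 1 M) above the separated molecules at ωB97M-V/def2-TZVP//B3LYP-D3(BJ)/def2-SVP in the gas phase.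

Now the method. Level after level on the same structures (the saddle point and the minima on both sides, from B3LYP-D3(BJ)/def2-SVP), the barrier in electronic energy above the separated molecules in the gas phase reads 17.1 kcal/mol at B3LYP-D3(BJ)/def2-SVP, 31.2 kcal/mol at B3LYP/6-31G(d), 18.2 kcal/mol at PBE0-D3(BJ)/def2-TZVP, 22.2 kcal/mol at ωB97X-D/6-311+G(d,p) and 22.9 kcal/mol at ωB97M-V/def2-TZVP. Taken one at a time, going from B3LYP-D3(BJ)/def2-SVP to B3LYP/6-31G(d)//B3LYP-D3(BJ)/def2-SVP, in electronic energy in the gas phase, raises the barrier, counted from the separated molecules, by 14.1 kcal/mol. Likewise, going from B3LYP-D3(BJ)/def2-SVP to PBE0-D3(BJ)/def2-TZVP//B3LYP-D3(BJ)/def2-SVP, in electronic energy in the gas phase, raises the barrier, counted from the separated molecules, by 1.1 kcal/mol. In the same way, going from B3LYP-D3(BJ)/def2-SVP to ωB97X-D/6-311+G(d,p)//B3LYP-D3(BJ)/def2-SVP, in electronic energy in the gas phase, raises the barrier, counted from the separated molecules, by 5.1 kcal/mol.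

The path ends with a reaction energy of -23.7 kcal/mol in electronic energy between the minima at the two ends of the path at ωB97M-V/def2-TZVP//B3LYP-D3(BJ)/def2-SVP in the gas phase. It also carries a reaction energy of -18.3 kcal/mol in electronic energy between the minima at the two ends of the path at B3LYP-D3(BJ)/def2-SVP in the gas phase. The calculation adds a reaction energy of -29.7 kcal/mol in electronic energy between the separate, relaxed molecules of the two sides at ωB97M-V/def2-TZVP//B3LYP-D3(BJ)/def2-SVP in the gas phase. The blind forecast of -26.0 kcal/mol for the reaction energy in electronic energy between the separate, relaxed molecules of the two sides at ωB97M-V/def2-TZVP//B3LYP-D3(BJ)/def2-SVP in the gas phase turned out 3.7 kcal/mol too high.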